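A: In `N#Cc1ccc([C:4]2=[CH:2][CH2:8][S:9](=O)(=O)[CH2:5]2)cc1` the sulfone group is part of the ring: S9 carries two oxygens and is bonded to the methylene carbons C8 and C5. C4 bears the benzene ring, with the cyano group at the para position of that ring. C4 is also bonded to C5 and, by the drawn double bond, to C2. C2 carries one hydrogen and links on to C8.

B: How large is the ring?

A: Five atoms as drawn, one of them sulfur.

B: And what comes out at the other end?

A: The products are `[CH2:8]=[CH:2][C:4](=[CH2:5])c1ccc(C#N)cc1` and sulfur dioxide, `O=[S:9]=O`. S9 leaves with both its oxygens, so C8-S9 and C5-S9 both break. Every carbon-carbon link of the product already stands in the reactant, and the chain C5, C4, C2, C8 stays in one piece once the ring has opened.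

B: What changes inside that chain?

A: As drawn, C2-C4 drops to a single bond, C8-C2 rises to a double bond, and C4-C5 rises to a double bond. The aryl group stays on C4, an inner carbon of the diene, and C5 and C8 become its methylene ends.

B: The two bonds to S9 differ in their neighbours, then. C5 sits next to C4, which bears the aryl group, and C8 sits next to C2, which bears a hydrogen. Do C8-S9 and C5-S9 break together or one after the other? And where on the path does the transition state lie?

A: Let us walk along the path and see. For the energies, barriers are counted from the minimum at the reactant end of the path; unless something else is named they are given in electronic energy, in the gas phase, at B3LYP-D3(BJ)/def2-SVP. The charges are IAO charges and the bond orders are of Wiberg's kind, in the IAO basis.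

B: Take a point on the way up and look at the two bonds to S9.

A: 24% into the stretch of the path in which the bonds change, the electronic energy at B3LYP-D3(BJ)/def2-SVP in the gas phase stands at 13.9 kcal/mol above the minimum at the reactant end of the path; C8-S9 is 2.15 Å long (bond order 0.53), C5-S9 is 1.93 Å long (0.66).

B: Now the top of the path. How high does it stand?

A: The calculation gives a barrier in electronic energy above the minimum at the reactant end of the path at B3LYP-D3(BJ)/def2-SVP in the gas phase that comes to 19.6 kcal/mol. Beside it stands a barrier in electronic energy above the minimum at the reactant end of the path at ωB97M-V/def2-TZVP//B3LYP-D3(BJ)/def2-SVP in the gas phase that comes to 33.5 kcal/mol.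

B: And where does that saddle point lie along the path?

A: The transition state comes at 49% of the stretch of the path in which the bonds change, and judged by how far the bond changes have come, the transition state is central.

B: Does the path pass through an intermediate on its way to the products?

A: The path has a single stage.

B: Back to the two bonds to S9. Which of them has come further at the saddle point?

A: At the transition state, C8-S9 is further along than C5-S9. Bond by bond, C8-S9 is half changed at 40% of the stretch of the path in which the bonds change, and C5-S9 is half changed at 54% of that stretch.

B: What remains of those bonds toward the product end?

A: Look again at the two bonds to S9: 97% into the stretch of the path in which the bonds change, the electronic energy at B3LYP-D3(BJ)/def2-SVP in the gas phase stands at 8.3 kcal/mol above the minimum at the reactant end of the path; C8-S9 is 2.96 Å long (bond order 0.04), C5-S9 is 2.70 Å long (0.09).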